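`C[C:8]1=[C:3](c2ccncc2)[CH2:2][O:7][S@:1](=O)[CH2:5]1`

Look first at what sits on the reacting atoms. You have a six-membered ring holding C8, C3, C2, O7, S1 and C5. C8 carries a methyl group, C3 carries a pyridine ring, and those two carbons share the ring's double bond. C2 and C5 are both methylene carbons: C2 is tied to O7, C5 to S1, and S1 also bears a second oxygen outside the ring. Here is the reaction: `C[C:8]1=[C:3](c2ccncc2)[CH2:2][O:7][S@:1](=O)[CH2:5]1>>C[C:8]([C:3](c1ccncc1)=[CH2:2])=[CH2:5].O=[S:1]=[O:7]`. What changes? C5-S1 breaks and C2-O7 breaks. C5-C8 rises to a double bond, C3-C2 rises to a double bond, O7-S1 rises to a double bond, and C8-C3 drops to a single bond. The step drawn here, read from left to right, is a retro-hetero-Diels-Alder loss of sulfur dioxide from a sultine to a diene. In the transition state the reacting atoms form a ring of six atoms, and its shape is endo.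

Where were these structures found? The saddle point and the minima on both sides were optimised at B3LYP-D3(BJ)/def2-SVP, and every other level here is a single point on those geometries. That leaves you two open questions. How far does the barrier differ from level to level, and in which direction does each level shift it?

Keep one convention in mind from here on: what follows is electronic energy at B3LYP-D3(BJ)/def2-SVP in the gas phase, with each barrier counted from the reactant at its lowest located minimum, wherever nothing else is named. Now you take the other levels one after another. Set against B3LYP-D3(BJ)/def2-SVP, M06-2X/6-311+G(d,p)//B3LYP-D3(BJ)/def2-SVP raises the barrier, counted from the reactant at its lowest located minimum, by 7.3 kcal/mol; both barriers are in electronic energy in the gas phase. Next in line, set against B3LYP-D3(BJ)/def2-SVP, PBE0-D3(BJ)/def2-TZVP//B3LYP-D3(BJ)/def2-SVP raises the barrier, counted from the reactant at its lowest located minimum, by 2.5 kcal/mol; both barriers are in electronic energy in the gas phase. And for the third level, set against B3LYP-D3(BJ)/def2-SVP, ωB97M-V/def2-TZVP//B3LYP-D3(BJ)/def2-SVP raises the barrier, counted from the reactant at its lowest located minimum, by 4.9 kcal/mol; both barriers are in electronic energy in the gas phase.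

Only now come the barriers themselves. What do you get at each level? One set of structures, the saddle point and the minima on both sides as optimised at B3LYP-D3(BJ)/def2-SVP, gives a barrier in electronic energy above the reactant at its lowest located minimum in the gas phase of 18.0 kcal/mol at B3LYP-D3(BJ)/def2-SVP, 25.3 kcal/mol at M06-2X/6-311+G(d,p), 20.5 kcal/mol at PBE0-D3(BJ)/def2-TZVP and 22.9 kcal/mol at ωB97M-V/def2-TZVP.

And the two ends of the step? Loss of sulfur dioxide leaves the diene and the small molecule apart, and the calculation assigns this change a reaction energy of 16.5 kcal/mol at B3LYP-D3(BJ)/def2-SVP in the gas phase, in electronic energy, between the separate, relaxed molecules of the two sides. Taking the other levels in the same order, you meet a reaction energy of 18.8 kcal/mol at M06-2X/6-311+G(d,p)//B3LYP-D3(BJ)/def2-SVP in the gas phase, in electronic energy, between the separate, relaxed molecules of the two sides. Then you have a reaction energy of 14.6 kcal/mol at PBE0-D3(BJ)/def2-TZVP//B3LYP-D3(BJ)/def2-SVP in the gas phase, in electronic energy, between the separate, relaxed molecules of the two sides. The third entry is a reaction energy of 9.9 kcal/mol at ωB97M-V/def2-TZVP//B3LYP-D3(BJ)/def2-SVP in the gas phase, in electronic energy, between the separate, relaxed molecules of the two sides.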